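On seeing `COC[N:6]=[N+:4]=[N-:2].C[C:9](CO)=[CH2:5]>>COC[N:6]1[N:4]=[N:2][CH2:5][C@:9]1(C)CO`, the forecaster thought of a sluggish reaction. The step drawn here, read from left to right, is a 1,3-dipolar cycloaddition of an azide to an alkene. Partner A is `COC[N:6]=[N+:4]=[N-:2]`, which bears N2, N4 and N6, and partner B is `[CH2:5]=[C:9](C)CO`, which bears C5 and C9.

The structures fix the atoms that matter. Read along its chain, partner A runs from N6, which carries the methoxymethyl group, through N4 to the terminal nitrogen N2. As drawn, N4 bears the formal positive charge and N2 the formal negative one. In partner B, C5 is the methylene end of the double bond, and C9 is the inner carbon, which carries a methyl group and a hydroxymethyl group. Two bonds form, N2-C5 and N6-C9. The product is a ring of five atoms, made up of N6, N4, N2, C5 and C9. In that ring, C9-C5 drops to a single bond, and so does N6-N4. C9 ends up bonded to N6, to C5, to the methyl carbon and to the hydroxymethyl carbon.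

Three matters then call for a forecast: the barrier, the two forming bonds and the look of the transition state. The forecaster reasoned that the azide would be a poor dipole. It reasoned that the alkene would offer only alkyl-type donors. The forecaster concluded that neither partner would be strongly polarized toward the other. The forecaster expected a high electronic barrier. It reasoned that the cost of bringing two molecules together would come on top of that barrier in free energy.

For the forming bonds, the forecaster reasoned that the unsubstituted methylene carbon C5 would be easy to reach. It mistook the terminal nitrogen N2 for the more nucleophilic end toward the alkene; in an azide, that end is the substituted nitrogen, here N6. The forecaster concluded that N2-C5 should be the shorter forming bond at the transition state. It reasoned that N6-C9 should stay longer because that bond would join the substituted nitrogen to a carbon already bearing two groups. As for the look of the transition state, the forecaster judged that both bonds would still be long there, while the azide would already be considerably bent. It concluded that the transition state would be central.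

Now to the calculation, beginning with the geometry. The path runs in one stage. The saddle point on this path carries a single imaginary frequency of 352i cm-1. Of the stretching of the two forming bonds in the imaginary mode, N6-C9 makes up 33%, and of the stretching of the two forming bonds in the imaginary mode, N2-C5 makes up 67%.

The optimised structure then answers the question of the lengths, one bond at a time. Its atoms show N6-C9 measuring 2.17 Å at the transition state; the forecast of 2.45 Å for N6-C9 was 0.28 Å too long. The other forming bond comes out with N2-C5 measuring 2.11 Å. The forecast of 2.15 Å for N2-C5 was 0.04 Å too long, which counts as a hit. For scale, the finished ring has N6-C9 measuring 1.48 Å at the product end of the path and N2-C5 measuring 1.48 Å.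

How far have the bonds travelled at the saddle point? For that question, bond orders are Wiberg bond orders in the IAO basis and charges are IAO charges, at B3LYP-D3(BJ)/def2-SVP. The two new contacts carry a bond order of 0.29 for N6-C9 at the transition state and a bond order of 0.39 for N2-C5. The bonds of the two partners stand at a bond order of 1.41 for N6-N4, a bond order of 1.51 for C9-C5 and a bond order of 2.08 for N4-N2. N6-C9 stands at 31% of its change in bond order, and N2-C5 stands at 39% of its change in bond order. The two forming bonds have made 35% of their change in bond order on average. Concerning the look of this structure, the blind forecast that the transition state would be central does not hold: the saddle point is early.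

Energies enter here, and one convention covers them: unless the sentence names something else, read every energy as free energy (harmonic, 1 M) at ωB97M-V/def2-TZVP on geometries from B3LYP-D3(BJ)/def2-SVP in the gas phase and every barrier as measured from the separated molecules. Between the two ends of the step, the calculation places a -18.8 kcal/mol reaction energy in free energy (harmonic, 1 M) between the separate, relaxed molecules of the two sides at ωB97M-V/def2-TZVP//B3LYP-D3(BJ)/def2-SVP in the gas phase. The climb to the saddle point can be split into what each partner pays and what the two partners return. The 22.1 kcal/mol of electronic energy to distort partner A, the 8.7 kcal/mol of electronic energy to distort partner B and the electronic interaction energy of -17.0 kcal/mol between them add up to the barrier of 13.8 kcal/mol in electronic energy above the separated molecules at B3LYP-D3(BJ)/def2-SVP in the gas phase. Next comes the medium. At B3LYP-D3(BJ)/def2-SVP, in electronic energy, the SMD (solvation model based on density) continuum model of acetonitrile in place of the gas phase moves the barrier, counted from the separated molecules, by 0.2 kcal/mol: the two values count as about the same. At B3LYP-D3(BJ)/def2-SVP, in electronic energy, the SMD (solvation model based on density) continuum model of toluene in place of the gas phase moves the barrier, counted from the separated molecules, by 0.5 kcal/mol: the two values count as about the same.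

The remaining question is the height of the barrier in free energy. One set of structures, the saddle point and the minima on both sides as optimised at B3LYP-D3(BJ)/def2-SVP, gives a barrier in free energy (harmonic, 1 M) above the separated molecules in the gas phase of 25.8 kcal/mol at B3LYP-D3(BJ)/def2-SVP, 32.3 kcal/mol at B3LYP/6-31G(d), 29.4 kcal/mol at M06-2X/6-31G(d), 30.7 kcal/mol at ωB97X-D/6-311+G(d,p) and 32.1 kcal/mol at ωB97M-V/def2-TZVP. The blind forecast of 28.0 kcal/mol for the barrier in free energy (harmonic, 1 M) above the separated molecules at ωB97M-V/def2-TZVP//B3LYP-D3(BJ)/def2-SVP in the gas phase was 4.1 kcal/mol too low.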